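The forecaster could see the structures, the bonds that change, the level, the medium and the question asked of it; it could see no number of the calculation, neither an energy nor a length.

The reaction as drawn is `C[CH:6]([NH:7][O:8][C:3](=O)O)[CH3:2]>>C/[CH:6]=[NH+:7]/[O-:8].O=[C:3](O)[CH3:2]`. On the left, C6 carries two methyl groups, one of them C2, and is bonded to N7. N7 bears a hydrogen and is bonded to O8, and O8 is bonded to C3, a carbon with a doubly bonded oxygen and a hydroxyl group. On the right, C2 sits on C3, O8 has left C3, and C6 is doubly bonded to N7, which bears a formal positive charge beside a formally negative O8. So C2-C3 forms, C6-C2 breaks, C3-O8 breaks, and C6-N7 rises to a double bond. The chain C2, C6, N7, O8, C3 closes on itself through the new bond, and the reacting atoms form a ring of five atoms at the transition state.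

What should such a shift cost? The forecaster reasoned that C2 must move from C6 to C3 in a bridging geometry, with partial bonds to both partners. It thought that a saturated carbon would tolerate this arrangement poorly. The forecaster expected the cyclic arrangement to force awkward angles at N7 and O8. It expected help from the nitrogen lone pair at C6 and from the leaving ability of the group at C3. The forecaster judged that neither help would make up for breaking a strong carbon-carbon bond to a methyl group. It guessed one figure for the barrier from these costs.

What should the transition state look like? The forecaster pictured C2 between its two partners, with bond making and breaking in rough balance. It expected C6-C2 to be stretched and the forming C2-C3 to be somewhat longer. It guessed one length for each. The transition state should stand in the central region of the path, with charge separation developing on the way.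

Now the calculation, and its energies. Energies are given in electronic energy at ωB97M-V/def2-TZVP//B3LYP-D3(BJ)/def2-SVP in the gas phase, unless something else is named, and a barrier is counted from the minimum at the reactant end of the path. The step as a whole comes with a 17.8 kcal/mol reaction energy in electronic energy between the minima at the two ends of the path at ωB97M-V/def2-TZVP//B3LYP-D3(BJ)/def2-SVP in the gas phase. The climb out of the reactant end is computed as a barrier of 87.2 kcal/mol in electronic energy above the minimum at the reactant end of the path at ωB97M-V/def2-TZVP//B3LYP-D3(BJ)/def2-SVP in the gas phase. The blind forecast of 70.0 kcal/mol for the barrier in electronic energy above the minimum at the reactant end of the path at ωB97M-V/def2-TZVP//B3LYP-D3(BJ)/def2-SVP in the gas phase came out 17.2 kcal/mol too low.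

Which lengths does the transition state have? Begin with the bond that breaks at C6. The optimised structures have C6-C2 measuring 1.53 Å at the reactant end of the path and C6-C2 measuring 2.34 Å at the transition state. The forecast of 2.00 Å for C6-C2 came out 0.34 Å too short.

The bond that forms at C3 comes next. The path ends with C2-C3 measuring 1.50 Å at the product end of the path, and the transition state has C2-C3 measuring 2.02 Å at the transition state. The forecast of 2.10 Å for C2-C3 came out 0.08 Å too long, which counts as a hit. C6-C2 at the transition state, 2.34 Å, is longer than C2-C3, 2.02 Å.

The remaining bond is C3-O8. The calculation has C3-O8 measuring 1.34 Å at the reactant end of the path and C3-O8 measuring 1.53 Å at the transition state.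

Two more questions concern charge and bond order. By bond order is meant the Wiberg bond order in the IAO basis, by charge the IAO charge, at B3LYP-D3(BJ)/def2-SVP.

What do the reacting atoms carry? On C2 the calculation has -0.40 e on C2 at the reactant end of the path and -0.55 e on C2 at the transition state. C3 shows 0.65 e on C3 at the reactant end of the path and 0.58 e on C3 at the transition state. O8 shows -0.26 e on O8 at the reactant end of the path and -0.32 e on O8 at the transition state. C6 shows 0.02 e on C6 at the reactant end of the path and 0.08 e on C6 at the transition state.

How far has each bond come? The optimised structure shows a C6-C2 bond order of 0.34, a C2-C3 bond order of 0.48 and a C3-O8 bond order of 0.71. The bond order of C3-O8 at the transition state, 0.71, is larger than that of C6-C2, 0.34. Around N7 stand a C6-N7 bond order of 1.41 at the transition state and an N7-O8 bond order of 1.04. As shares of the whole change, C6-C2 stands at 66% of its change in bond order, and C3-O8 stands at 34% of its change in bond order. C2-C3 stands at 48% of its change in bond order. Along the path C3-O8 lags behind C6-C2. The three forming and breaking bonds have made 49% of their change in bond order on average at the transition state, with a synchronicity of 0.83 at the transition state.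

Where on the path does the transition state stand? The path runs in one stage. The blind forecast that the transition state would be central holds: the transition state is central.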